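The bonds that have to be made and broken can be read from the labelled reaction: `N#Cc1cccc([C:10]2=[CH:11][CH2:5][CH:6]=[CH:8][CH2:7]2)c1>>N#Cc1cccc(-[c:10]2[cH:11][cH:5][cH:6][cH:8][cH:7]2)c1.[H][H]`. The step drawn here, read from left to right, is a loss of dihydrogen from a cyclohexa-1,4-diene to an arene. H5-H7 forms, while H5-C5 and C7-H7 break. The six-membered ring of the reactant runs C10, C11, C5, C6, C8, C7 and back to C10, with C11-C10 and C8-C6 drawn as its double bonds. C5 and C7 are its methylene carbons, and they stand opposite each other across the ring: C11 and C6 flank C5, while C8 and C10 flank C7. H5 shares C5 with a second hydrogen, and H7 shares C7 with another. C10 carries a benzene ring with a cyano group meta to the link, and C10 is a ring neighbour of C7, two bonds from C5. Beside dihydrogen, the product is a biaryl whose ring of C10 is a benzene ring, with one hydrogen left on each of C5 and C7. In that ring C5-C11, C5-C6, C10-C7 and C7-C8, drawn single in the reactant, gain double-bond character, and C11-C10 and C8-C6 give up their localised double bonds. The geometries are those optimised in the gas phase, and a solvent model enters by single-point energies on them; one level serves throughout, B3LYP-D3(BJ)/def2-SVP, and the energies are electronic; a barrier is counted from the reactant at its lowest located minimum. In a conductor-like polarizable continuum model of acetonitrile this step's barrier is 46.1 kcal/mol; in the SMD (solvation model based on density) continuum model of acetonitrile it is 46.4 kcal/mol: the change of model shifts the barrier by +0.3 kcal/mol. In the class as counted, 117 steps, eight of ten shifts lie from +0.2 kcal/mol to +0.3 kcal/mol, around a median of +0.3 kcal/mol; this step is one of the counted; it lies at the upper edge of that span. Where a further step of this class comes in, its barrier in the conductor-like model of acetonitrile plus 0.3 kcal/mol stands for the one in the SMD model of acetonitrile; the margin that goes with the estimate is 0.1 kcal/mol, the span's greatest distance from the median; the margin is as wide as the shift scatters in the class and says nothing of a model's accuracy. For the step at hand, 46.1 kcal/mol plus 0.3 kcal/mol gives 46.4 kcal/mol, the very value computed in the SMD model of acetonitrile, to the tenth; had nothing been added, 0.3 kcal/mol would lie between the two.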